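Which bonds change from the reactant to the product of this step, and where does the step stand in its class?

In the reactant `CC[C@H:4]([SiH3:6])[C:3](C)=[O:1]`, the silyl group with Si6 sits on C4, which also carries an ethyl group and a hydrogen and is a stereocentre as drawn. Next to C4 stands the carbonyl carbon C3, which bears a methyl group and the carbonyl oxygen O1. This molecule is a ketone with the silyl group on its alpha carbon. The product `CC/[CH:4]=[C:3](\C)[O:1][SiH3:6]` is a silyl enol ether, in which C3 bears the methyl group and C4 bears the ethyl group and one hydrogen. As drawn, from left to right, this step is a 1,3-shift of a silyl group from carbon to oxygen.

On the product side, Si6-O1 is the new bond, and Si6-C4 is gone. C4-C3 rises to a double bond, and C3-O1 drops to a single bond. C4 is no stereocentre in the product.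

The energies are electronic, in the gas phase; both levels are run on one set of geometries, from B3LYP-D3(BJ)/def2-SVP; reaction energies are differences between the reactant and the product, each at its lowest located minimum. For this step the calculation gives a reaction energy of -10.8 kcal/mol at M06-2X/def2-TZVP and of -7.7 kcal/mol at ωB97M-V/def2-TZVP: a shift of +3.1 kcal/mol. For this class (203 counted steps), shifts run from +2.5 kcal/mol to +3.4 kcal/mol in eight cases of ten, with a median of +2.9 kcal/mol; among those counted, this step lies inside that span. With a further step of this class in hand, add 2.9 kcal/mol to its reaction energy at M06-2X/def2-TZVP to estimate the one at ωB97M-V/def2-TZVP, allowing 0.5 kcal/mol, that span's farthest reach from its median; what the margin covers is the shift's spread among the counted steps, not the error of either level. On this step: -10.8 kcal/mol plus 2.9 kcal/mol gives -7.9 kcal/mol, against -7.7 kcal/mol at ωB97M-V/def2-TZVP; 0.2 kcal/mol apart, inside the margin.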